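In `[CH2:4]=[N+:9]=[N-:8].FC(F)(F)[N:5]=[CH2:2]>>FC(F)(F)[N:5]1[N:8]=[N:9][CH2:4][CH2:2]1`, the one group beyond hydrogen on any reacting atom is the trifluoromethyl group, and it sits on N5 of the imine. The step drawn here, read from left to right, is a 1,3-dipolar cycloaddition of a diazo compound to an imine.

The diazo partner, `[CH2:4]=[N+:9]=[N-:8]`, is diazomethane: a chain of three heavy atoms, C4, N9 and N8, with two hydrogens on the carbon end C4. As drawn, N9 in the middle carries the formal positive charge and the terminal N8 carries the formal negative charge. N8 bears no substituent. The imine, `FC(F)(F)[N:5]=[CH2:2]`, has a double bond between C2 and N5. C2 is a methylene end with two hydrogens. N5 holds the trifluoromethyl group through that group's carbon, and the three fluorines all stand on this carbon.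

Two bonds form in the step. C4-C2 joins the two carbon ends, and N8-N5 joins the terminal nitrogen of the diazo partner to the imine nitrogen. C4-N9 drops to a single bond, and C2-N5 drops to a single bond. Between N9 and N8 the drawing shows a double bond on both sides of the arrow. No bond breaks as drawn, and every atom of both molecules stays in the one product.

New in the product, `FC(F)(F)[N:5]1[N:8]=[N:9][CH2:4][CH2:2]1`, is a five-membered ring with three nitrogens in a row and two methylene groups bonded to each other. N5 now bears the trifluoromethyl group, C2 and N8, and the formal charges are gone.

Electronic energies in the gas phase, barriers from the separated molecules; both levels on geometries from B3LYP-D3(BJ)/def2-SVP. 8.4 kcal/mol at M06-2X/def2-TZVP, 7.9 kcal/mol at ωB97M-V/def2-TZVP: this step's barrier moves by -0.5 kcal/mol between the two. Eight of ten of the 46 steps of its class computed alike show a move between -2.4 kcal/mol and -0.9 kcal/mol, with a median of -1.7 kcal/mol: this step lies over the upper end of that span. For a next step of this class computed alike: add the class's median to the barrier at M06-2X/def2-TZVP and allow for 0.8 kcal/mol: in eight of ten or more of these steps the sum lay that near the barrier at ωB97M-V/def2-TZVP. This step's own sum, 6.7 kcal/mol, misses its barrier at ωB97M-V/def2-TZVP by 1.2 kcal/mol: more than the allowance; without the median added the miss is 0.5 kcal/mol; this step is one of the 46 steps counted.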